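The ring of atoms in which the bonds change can be read off the reaction as drawn: `COC(=O)[CH:2]=[N+:9]=[N-:8].CN(C)C(=O)[C:5]#[N:3]>>COC(=O)[C@@H:2]1[N:9]=[N:8][N:3]=[C:5]1C(=O)N(C)C`. The step drawn here, read from left to right, is a 1,3-dipolar cycloaddition of a diazo compound to a cyano group.

The diazo compound, `COC(=O)[CH:2]=[N+:9]=[N-:8]`, is methyl diazoacetate. Its reacting end is the chain of C2, N9 and N8, drawn with a formal positive charge on N9 and a formal negative charge on N8. The ester group sits on C2. The partner, `CN(C)C(=O)[C:5]#[N:3]`, has its cyano group on the carbonyl carbon of a dimethylamide group: C5 is that cyano carbon, triple-bonded to N3. The two molecules give one product, `COC(=O)[C@@H:2]1[N:9]=[N:8][N:3]=[C:5]1C(=O)N(C)C`, and every atom of both stays in it. Its ring has five atoms, two carbons and three nitrogens. Two bonds are new on the product side. C2-C5 forms between the carbon of the diazo unit and the cyano carbon. N8-N3 forms between the terminal nitrogen of the diazo unit and the cyano nitrogen. Of the bonds already present, C2-N9 drops to a single bond, and C5-N3 is a double bond on the product side. The formal charges on N9 and N8 are gone. The ester group and the dimethylamide group now stand on neighbouring ring atoms, and C2 is drawn as a stereocentre with one defined configuration.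

Both reaction energies are differences between the separate, relaxed molecules of the two sides, product side less reactant side; the class is one in which two molecules become one; the geometries, the harmonic frequencies and the energies all come from one level, B3LYP-D3(BJ)/def2-SVP in the gas phase. The electronic reaction energy of this step, -6.5 kcal/mol, becomes -3.1 kcal/mol with zero-point energy: the correction amounts to +3.4 kcal/mol. Every vibration keeps some energy even at absolute zero, its zero-point energy; where two molecules join, part of their translation and rotation turns into new vibrations, which add to the product side's zero-point energy. Leaving the class aside and counting all 22,029 computed steps in which two molecules become one, none larger than 28 non-hydrogen atoms, the corrections have their median at +4.5 kcal/mol; +3.4 kcal/mol to +5.6 kcal/mol holds four in five; where no class is known, add 4.5 kcal/mol to the electronic reaction energy and keep a margin of 1.1 kcal/mol. That count is mostly of cycloadditions, though, and a whole class of any kind can lie outside its margin. In this class by itself 63 steps are counted: a median correction of +4.0 kcal/mol, with four in five from +3.2 kcal/mol to +4.6 kcal/mol; the step told here stands inside that range. Knowing the class sharpens the estimate: add 4.0 kcal/mol to the electronic reaction energy of a further step to reach the one with zero-point energy, margin 0.8 kcal/mol (how far that range reaches from its median); neither margin says how accurate a reaction energy is at this level: each measures the spread of the correction. For this step the coarser estimate is -2.0 kcal/mol, the computed value -3.1 kcal/mol: 1.1 kcal/mol away, inside the coarser rule's margin of 1.1 kcal/mol. The class's rule on this step: -6.5 kcal/mol plus 4.0 kcal/mol gives -2.5 kcal/mol, 0.6 kcal/mol from the computed -3.1 kcal/mol, inside the class's margin of 0.8 kcal/mol; on this step the class's rule is the closer of the two.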